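The forecaster thought first of the aryl ring and of the carbon that carries it. The reaction as drawn is this: `COc1cccc([C@H:3]([CH2:6][CH:5]=[CH2:8])[CH:7]=[CH2:4])c1>>COc1cccc(/[CH:3]=[CH:7]/[CH2:4][CH2:8][CH:5]=[CH2:6])c1`. As drawn, from left to right, this step is a Cope rearrangement.

What can be read off the drawing before anything is assumed? C3 carries the aryl ring and is joined to both C6 and C7. C7 is double-bonded to the terminal carbon C4. C6 is joined to C5, and C5 is double-bonded to the terminal carbon C8. Comparing the two sides, C8-C4 is a new bond and C6-C3 is lost. C3-C7 rises to a double bond, and C5-C6 rises to a double bond. C7-C4 drops to a single bond, and C8-C5 drops to a single bond. At the transition state the reacting atoms form a ring of six atoms, and its shape is a boat: they lie roughly as in the boat form of cyclohexane, not as in its chair form.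

What can the structures alone say about that transition state? The forecaster reasoned that the aryl group would stabilise the partial radical character developing at C3 as C6-C3 stretches. It concluded that the breaking bond should be loosened on that account. The forecaster expected the forming bond between the two unsubstituted terminal carbons to stay the shorter of the pair.

Where on the path should the saddle point then lie? The forecaster argued that the conjugation gained by the new C3-C7 double bond would pull the transition state toward the reactant. It reasoned that the loosened breaking bond would push the geometry the other way, and it concluded that the transition state would be central.

And how high should the step be? The forecaster judged that the boat arrangement would pay a penalty for eclipsing and for the contact between the central carbons of the two allyl halves. It thought that the aryl group would lower the barrier, but that the boat penalty would outweigh this gain.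

Each of these claims now needs its number, and every energy needs a stated footing. The level is ωB97M-V/def2-TZVP//B3LYP-D3(BJ)/def2-SVP in the gas phase, the energies are given in electronic energy and a barrier is counted from the reactant at its lowest located minimum, unless something else is named.

What separates the two ends of the path? For these the calculation has a reaction energy that comes to -3.1 kcal/mol in electronic energy between the reactant and the product, each at its lowest located minimum at ωB97M-V/def2-TZVP//B3LYP-D3(BJ)/def2-SVP in the gas phase. Then comes the height of the pass between them, and the computed path has a barrier of 44.0 kcal/mol in electronic energy above the reactant at its lowest located minimum at ωB97M-V/def2-TZVP//B3LYP-D3(BJ)/def2-SVP in the gas phase. The blind forecast of 37.0 kcal/mol for the barrier in electronic energy above the reactant at its lowest located minimum at ωB97M-V/def2-TZVP//B3LYP-D3(BJ)/def2-SVP in the gas phase turned out 7.0 kcal/mol too low.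

Next, the geometry of the pass, taking the bond that must break. The optimised structures have a C6-C3 distance of 1.56 Å at the reactant end of the path and a C6-C3 distance of 2.28 Å at the transition state. The forecast of 2.30 Å for C6-C3 turned out 0.02 Å too long, which counts as a hit.

The new bond needs the same two readings. For C8-C4 the calculation has a C8-C4 distance of 1.55 Å at the product end of the path and a C8-C4 distance of 2.34 Å at the transition state. The forecast of 2.10 Å for C8-C4 turned out 0.24 Å too short. Setting the pair side by side, C8-C4 at the transition state, 2.34 Å, is longer than C6-C3, 2.28 Å. The forecast that the forming bond would stay the shorter of the pair does not hold.

Distances give positions of atoms, and a sceptic still wants the electrons' side of the account. By bond order is meant the Wiberg bond order in the IAO basis, by charge the IAO charge, at B3LYP-D3(BJ)/def2-SVP. The saddle point has C8-C4 with a bond order of 0.32 at the transition state and C6-C3 with a bond order of 0.35. The same structure shows C5-C6 with a bond order of 1.47 and C3-C7 with a bond order of 1.39. It also has C8-C5 with a bond order of 1.51 and C7-C4 with a bond order of 1.54.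

What remains is the question of position on the path, which needs each bond's progress measured against its own two ends. C8-C4 has covered 33% of the way to its product bond order, and C6-C3 has covered 63% of the way to its product bond order. C6-C3 is further along than C8-C4 at the transition state. Along the path C6-C3 changes before C8-C4, and the path has a single stage. The two forming and breaking bonds have made 48% of their change in bond order on average at the transition state. The blind forecast that the transition state would be central holds: the transition state is central.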